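`Fc1ccc(/[CH:9]=[CH:2]/[CH:7]=[CH2:3])cc1.FC(F)[CH:6]=[O:4]`

Notes to self on this one. Bonds to make: C9-C6 and C3-O4, in `Fc1ccc(/[CH:9]=[CH:2]/[CH:7]=[CH2:3])cc1.FC(F)[CH:6]=[O:4]>>Fc1ccc([C@@H:9]2[CH:2]=[CH:7][CH2:3][O:4][C@H:6]2C(F)F)cc1`. Nothing has to break outright, but C9-C2, C7-C3 and C6-O4 each drop to a single bond, and C2-C7 rises to a double bond. C3 is the methylene end of the chain, and C9 is the end that carries the fluorophenyl ring. C6 is the aldehyde carbon, bearing the difluoromethyl group, and O4 is its oxygen. So the two ends of the chain get tied to the two atoms of the carbonyl group. The product's ring, as drawn, holds C9, C2, C7, C3, O4 and C6. As drawn, from left to right, this step is a hetero-Diels-Alder reaction of a diene with a heterodienophile.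

Geometries: the saddle point and the minima on both sides were optimised at B3LYP-D3(BJ)/def2-SVP, and every other level below is a single point on those geometries. At the saddle point the reacting atoms form a ring of six atoms, and this is the exo transition state, with the difluoromethyl group as reference group.

What is open: how high is the barrier at the geometry's own level? What does each of the other levels give for this same saddle point? What is the reaction energy at each level? And how far does each barrier sit from the geometry's own value?

Unless something else is named, barriers are counted from the separated molecules and given in electronic energy, in the gas phase, at B3LYP-D3(BJ)/def2-SVP. The starting value for these notes is a barrier that comes to 14.8 kcal/mol in electronic energy above the separated molecules at B3LYP-D3(BJ)/def2-SVP in the gas phase. Keeping the functional and swapping the basis set, the calculation on the same geometries returns a barrier that comes to 13.9 kcal/mol in electronic energy above the separated molecules at B3LYP-D3(BJ)/6-31G(d)//B3LYP-D3(BJ)/def2-SVP in the gas phase. Next, with a second functional on the original basis set, comes a barrier that comes to 18.4 kcal/mol in electronic energy above the separated molecules at ωB97X-D/def2-SVP//B3LYP-D3(BJ)/def2-SVP in the gas phase. The third functional, with its own basis set, delivers a barrier that comes to 21.4 kcal/mol in electronic energy above the separated molecules at M06-2X/def2-TZVP//B3LYP-D3(BJ)/def2-SVP in the gas phase.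

Now the other end of the path, the product against the separated reactants, in the same order of levels. The starting entry is a -28.7 kcal/mol reaction energy in electronic energy between the separate, relaxed molecules of the two sides at B3LYP-D3(BJ)/def2-SVP in the gas phase. Then comes a -28.5 kcal/mol reaction energy in electronic energy between the separate, relaxed molecules of the two sides at B3LYP-D3(BJ)/6-31G(d)//B3LYP-D3(BJ)/def2-SVP in the gas phase. Next stands a -35.6 kcal/mol reaction energy in electronic energy between the separate, relaxed molecules of the two sides at ωB97X-D/def2-SVP//B3LYP-D3(BJ)/def2-SVP in the gas phase. The final entry is a -30.0 kcal/mol reaction energy in electronic energy between the separate, relaxed molecules of the two sides at M06-2X/def2-TZVP//B3LYP-D3(BJ)/def2-SVP in the gas phase.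

Back to the barrier, for the shifts against the geometry's own level, again in that order. For the basis-set swap, from B3LYP-D3(BJ)/def2-SVP to B3LYP-D3(BJ)/6-31G(d)//B3LYP-D3(BJ)/def2-SVP the barrier, counted from the separated molecules, moves by 0.9 kcal/mol: the two values count as about the same; both barriers are in electronic energy in the gas phase. Turning to the second functional, from B3LYP-D3(BJ)/def2-SVP to ωB97X-D/def2-SVP//B3LYP-D3(BJ)/def2-SVP the barrier, counted from the separated molecules, rises by 3.6 kcal/mol; both barriers are in electronic energy in the gas phase. And for the third, from B3LYP-D3(BJ)/def2-SVP to M06-2X/def2-TZVP//B3LYP-D3(BJ)/def2-SVP the barrier, counted from the separated molecules, rises by 6.6 kcal/mol; both barriers are in electronic energy in the gas phase.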